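`CC(C)O/[CH:8]=[CH:6]\[CH2:9][O:1][C:3]#[N:7]>>CC(C)O[C@@H:8]([CH:6]=[CH2:9])[N:7]=[C:3]=[O:1]`

`COc1ccc(/[CH:8]=[CH:6]\[CH2:9][O:1][C:3]#[N:7])cc1>>COc1ccc([C@@H:8]([CH:6]=[CH2:9])[N:7]=[C:3]=[O:1])cc1`

As drawn, from left to right, either reaction is a [3,3]-sigmatropic rearrangement of an allylic cyanate or thiocyanate to an isocyanate or isothiocyanate.

One group separates the two structures: the isopropoxy member carries an isopropoxy group on C8, and the 4-methoxyphenyl member carries a 4-methoxyphenyl group on that same atom. The rest of the two reactants is identical. Each is an allylic cyanate: the methylene carbon C9 holds O1, O1 is joined to C3, and C3 is triply bonded to the terminal nitrogen N7. C9 is also attached to C6, and C6 is double-bonded to C8. In both reactions N7-C8 forms and O1-C9 breaks. C3-O1 rises to a double bond, N7-C3 drops to a double bond, C9-C6 rises to a double bond, and C6-C8 drops to a single bond. The varied group stands directly on C8, an atom that gains a bond. In the isopropoxy member it is tied to C8 through its oxygen; in the 4-methoxyphenyl member it is tied through a ring carbon, with the methoxy group para to that carbon. Each product is an isocyanate: C3 stands between N7 and O1, and C8 carries a hydrogen, the varied group, N7 and a vinyl group built from C6 and C9. C8 is a stereocentre as drawn.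

The kind of energy and the medium stay the same throughout: electronic energy, in the gas phase; two barriers that lie 1.0 kcal/mol or less apart count as too close to call; the zero of both barriers is the reactant at its lowest located minimum; one set of geometries, from B3LYP-D3(BJ)/def2-SVP, serves both levels.

At B3LYP/def2-SVP one finds a barrier of 10.6 kcal/mol for the isopropoxy member and of 15.9 kcal/mol for the 4-methoxyphenyl member; the gap is 5.3 kcal/mol, and the lower barrier is the isopropoxy member's.

At B3LYP-D3(BJ)/def2-SVP, the isopropoxy member has a barrier of 9.3 kcal/mol and the 4-methoxyphenyl member one of 13.6 kcal/mol: the two lie 4.3 kcal/mol apart, and the isopropoxy member has the lower barrier.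

The barriers move by -1.3 kcal/mol for the isopropoxy member and by -2.3 kcal/mol for the 4-methoxyphenyl member between B3LYP/def2-SVP and B3LYP-D3(BJ)/def2-SVP; taken as the 4-methoxyphenyl member's barrier less the isopropoxy member's, the gap is +5.3 kcal/mol at B3LYP/def2-SVP and +4.3 kcal/mol at B3LYP-D3(BJ)/def2-SVP, a move of 1.0 kcal/mol.

With 206 pairs of 148 reactions of this class counted, barriers move by 1.5 kcal/mol in the median, gaps by 0.5 kcal/mol, each taken without its sign; in eight of ten pairs the gap moves by 1.2 kcal/mol at most; among the 144 pairs with a called gap at B3LYP/def2-SVP the order is the same at B3LYP-D3(BJ)/def2-SVP for 132, the other way round for none and too close to call for 12; this pair is one of those counted.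

With a further pair of the class in view, take the gap at B3LYP/def2-SVP as the estimate of the gap at B3LYP-D3(BJ)/def2-SVP, usually to within 1.2 kcal/mol; the barriers themselves move at least twice as far: 1.5 kcal/mol in the median against 0.5 kcal/mol; the 1.2 kcal/mol comes from the spread of the gaps' moves and holds nothing of the error of either level.

This pair's gap moves by 1.0 kcal/mol, within the 1.2 kcal/mol that eight of ten keep; the isopropoxy member has the lower barrier at B3LYP/def2-SVP and at B3LYP-D3(BJ)/def2-SVP alike: the order holds.

How often such an estimate holds was counted on some computed cases of the class; for further cases it may hold less often.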